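The bonds to be made and broken stand in the reaction as drawn, `C[C@H](c1ccoc1)[CH:6]=[O+:8][BH-:9](C)C>>C[C@H](c1ccoc1)[CH2:6][O:8][B:9](C)C`: H9-C6 forms and B9-H9 breaks. As drawn, from left to right, this step is a hydride shift from boron to carbon in the Lewis adduct of a borane and a carbonyl compound. In the reactant, B9 carries two methyl groups, H9 and O8, four bonds in number, and bears a formal negative charge. O8 bears the formal positive charge and is double-bonded to C6. C6 holds one further hydrogen and is bonded to a stereocentre, which carries a methyl group, a hydrogen and a furan ring, a five-membered ring with one oxygen, attached through a ring carbon that is not adjacent to that oxygen. H9 passes from B9 to C6, and C6-O8 drops to a single bond. The product is an alkoxyborane with no formal charges: B9 has three bonds, to two methyl groups and O8, and C6 is a methylene carbon bearing the former H9, O8 and the stereocentre. The zero of every barrier is the reactant at its lowest located minimum; barriers are told in electronic energy, at B3LYP-D3(BJ)/def2-SVP; nothing was optimised in a solvent model: the gas-phase geometries are kept, and the energy in such a model is computed on them as they are. From a conductor-like polarizable continuum model of acetonitrile to the SMD (solvation model based on density) continuum model of acetonitrile this step's barrier goes from 16.0 kcal/mol to 16.6 kcal/mol: the change of model shifts the barrier by +0.6 kcal/mol. Looking at all 257 counted steps of this class, the shift of the barrier has +0.6 kcal/mol as its median and +0.3 kcal/mol to +0.8 kcal/mol as the span of eight in ten; this step, itself counted, lies within that span. Should a further step of the class come up, the class's rule gives that step's barrier in the SMD model of acetonitrile as the one in the conductor-like model of acetonitrile plus 0.6 kcal/mol, the margin being 0.3 kcal/mol, the span's greatest distance from the median; such a margin leaves each model's own error aside. Put to this step, the rule gives 16.0 kcal/mol plus 0.6 kcal/mol, or 16.6 kcal/mol: to the tenth the barrier computed in the SMD model of acetonitrile; without the 0.6 kcal/mol of the rule the gap is 0.6 kcal/mol.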